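I look for the bonds to make and break in `C/[N+:6]([CH2-:4])=[CH:2]/[C:1](C)=[O:8].C/[CH:9]=[CH:7]\CC#N>>C[N:6]1[CH2:4][C@H:9](C)[C@H:7](CC#N)[C@H:2]1[C:1](C)=[O:8]`. C2-C7 forms. C4-C9 forms. C7-C9 drops to a single bond, and so does C2-N6. No bond is drawn as breaking outright. N6 stands between C2 and C4 in the ylide, and C2 carries the acetyl group through C1. C7 and C9 are the alkene carbons: C7 bears the cyanomethyl group, C9 a methyl group. The product is a five-membered ring with nitrogen in it.

The step drawn here, read from left to right, is a 1,3-dipolar cycloaddition of an azomethine ylide to an alkene.

The transition state is endo, with the acetyl carbonyl group s-cis to the reacting C2-N6 double bond. Now the energy. How high is the saddle point? Which kind of energy do I quote? From which zero do I count? I fix a convention before I answer. The setting, unless another is named: electronic energy, ωB97M-V/def2-TZVP//B3LYP-D3(BJ)/def2-SVP, the gas phase, with a barrier measured from the separated molecules. The saddle point stands at a 5.4 kcal/mol barrier in electronic energy above the separated molecules at ωB97M-V/def2-TZVP//B3LYP-D3(BJ)/def2-SVP in the gas phase.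

I go through the kinds of energy one at a time. Zero-point energy is the next term, and with it I write down a 7.0 kcal/mol barrier in electronic energy with zero-point energy above the separated molecules at ωB97M-V/def2-TZVP//B3LYP-D3(BJ)/def2-SVP in the gas phase. Enthalpy comes next, and the step shows a 6.3 kcal/mol barrier in enthalpy above the separated molecules at ωB97M-V/def2-TZVP//B3LYP-D3(BJ)/def2-SVP in the gas phase. Then free energy: I note a 20.9 kcal/mol barrier in free energy (harmonic, 1 atm) above the separated molecules at ωB97M-V/def2-TZVP//B3LYP-D3(BJ)/def2-SVP in the gas phase. The low modes get their own treatment, and I note a 21.2 kcal/mol barrier in free energy (low modes after Grimme, 1 atm) above the separated molecules at ωB97M-V/def2-TZVP//B3LYP-D3(BJ)/def2-SVP in the gas phase.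

One choice remains. A standard state is the reference concentration of a dissolved species at which its free energy is quoted. At that reference the harmonic treatment yields a 19.0 kcal/mol barrier in free energy (harmonic, 1 M) above the separated molecules at ωB97M-V/def2-TZVP//B3LYP-D3(BJ)/def2-SVP in the gas phase. With the low modes treated as before, I get a 19.3 kcal/mol barrier in free energy (low modes after Grimme, 1 M) above the separated molecules at ωB97M-V/def2-TZVP//B3LYP-D3(BJ)/def2-SVP in the gas phase.

Now the zero. The two molecules apart are one starting point. The complex they form is another. Counted from the complex of the two partners the barrier in electronic energy at B3LYP-D3(BJ)/def2-SVP in the gas phase is 11.3 kcal/mol higher than counted from the separated molecules. Keep basis-set superposition in mind: with a double-zeta basis, partners that sit close use each other's basis functions, so the complex and the saddle point both come out a few kcal/mol too low relative to the separated molecules. I take the complex as my zero now. The step then shows a 14.4 kcal/mol barrier in electronic energy above the complex of the two partners at ωB97M-V/def2-TZVP//B3LYP-D3(BJ)/def2-SVP in the gas phase. For free energy I write down an 18.0 kcal/mol barrier in free energy (harmonic, 1 atm) above the complex of the two partners at ωB97M-V/def2-TZVP//B3LYP-D3(BJ)/def2-SVP in the gas phase. With the low modes after Grimme, I note a 16.6 kcal/mol barrier in free energy (low modes after Grimme, 1 atm) above the complex of the two partners at ωB97M-V/def2-TZVP//B3LYP-D3(BJ)/def2-SVP in the gas phase.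

Where does the path end? The step has a -45.8 kcal/mol reaction energy in electronic energy between the minima at the two ends of the path at ωB97M-V/def2-TZVP//B3LYP-D3(BJ)/def2-SVP in the gas phase. It also has a -37.3 kcal/mol reaction energy in electronic energy between the minima at the two ends of the path at B3LYP-D3(BJ)/def2-SVP in the gas phase.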